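What happens to the barrier of this step when the calculation changes, and what do I allow for on a next step of the same class?

Start with the groups on the reacting atoms, reading them off the reaction as drawn: `O=[C:9]1[CH2:5][C@@:7](C2CC2)(C(F)(F)F)[O:3]1>>O=[C:9]=[CH2:5].FC(F)(F)[C:7](C1CC1)=[O:3]`. As drawn, from left to right, this step is a [2+2] cycloreversion of a beta-lactone to a ketene and a carbonyl compound.

The reactant `O=[C:9]1[CH2:5][C@@:7](C2CC2)(C(F)(F)F)[O:3]1` holds a four-membered ring, and you can walk round it: C9, then C5, then C7, then O3, and back to C9. All four ring atoms react. C9 is the carbonyl carbon of the lactone: besides its ring bonds to C5 and O3 it carries a doubly bonded oxygen, and that oxygen stays on C9 from left to right. C5 is a plain methylene, with two hydrogens beyond its ring bonds to C9 and C7. C7 carries no hydrogen: it bears a trifluoromethyl group and a cyclopropyl group, and its two ring bonds go to C5 and O3. With four different partners, C7 is a stereocentre as drawn. O3 is the ring oxygen, bonded to C7 and C9 alone. The cyclopropyl group is a ring of three carbons, and the right-hand side of the drawing shows it unchanged, along with the trifluoromethyl group.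

Now the bonds. Two bonds break: C5-C7 and O3-C9. They lie opposite each other in the ring, and the ring comes apart into two fragments of two atoms each. The C5-C9 bond rises to a double bond, giving the ketene `[CH2:5]=[C:9]=O`, where C9 now bears two double bonds, one to C5 and one to its oxygen. The C7-O3 bond rises to a double bond, giving the ketone `[O:3]=[C:7](C1CC1)C(F)(F)F`, where C7 is a stereocentre no longer.

Counted from the reactant at its lowest located minimum: electronic energies, gas phase, geometries from B3LYP-D3(BJ)/def2-SVP throughout. The barrier of this step: 52.4 kcal/mol at B3LYP-D3(BJ)/def2-SVP; 49.0 kcal/mol at B3LYP-D3(BJ)/def2-TZVP; the move, -3.4 kcal/mol. The class's own record, 161 steps computed alike: a median move of -2.7 kcal/mol, eight of ten from -3.6 kcal/mol to -2.3 kcal/mol: this step lies inside that span. The barrier at B3LYP-D3(BJ)/def2-SVP with the class's median added came within 0.9 kcal/mol of the barrier at B3LYP-D3(BJ)/def2-TZVP in eight of ten or more of these steps: allow for as much on a next step of the class. This step's own sum, 49.7 kcal/mol, misses its barrier at B3LYP-D3(BJ)/def2-TZVP by 0.7 kcal/mol: within the allowance. This step's barrier is better taken from ωB97M-V/def2-TZVP, which on the same geometries gives 56.2 kcal/mol.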